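The two partners are `C=C1O[CH:7]1[OH:6]` and `O=[C:4]=[NH:8]`. In the first, C7 belongs to a three-membered ring made of C7, a ring oxygen and a carbon that carries an exocyclic methylene group. C7 also bears the hydrogen H7 and the hydroxyl oxygen O6, and O6 bears H6. In the second partner, C4 stands between a terminal oxygen and the nitrogen N8, with a double bond drawn to each.

Which bonds have to change? The products are `C=C1O[C:7]1=[O:6]` and `O=[CH:4][NH2:8]`. H7 leaves C7 and ends on C4: C7-H7 breaks and C4-H7 forms. H6 leaves O6 and ends on N8: O6-H6 breaks and N8-H6 forms. C7-O6 rises to a double bond, and C4-N8 drops to a single bond. The reacting atoms form a ring of six atoms at the transition state.

What would one expect from the structures alone? The forecaster pictured both hydrogens moving through this one cyclic arrangement, so it expected a path in one stage with no intermediate. The forecaster reasoned that the lone pairs on O6 and the ring oxygen next to C7 should help H7 to leave as a hydride-like unit. It thought that C4 should be ready to take that hydride and that N8 should be ready to take H6 as a proton. Against this, the forecaster argued that a carbonyl carbon inside the small ring would be costly to build, and that moving H7 between two carbons would demand a tight arrangement of the heavy atoms. On timing, the forecaster judged the move of H7 to be the costly motion and expected the new bond at C4 to develop early. With the carbon-hydrogen changes under way and the proton still to come, the forecaster expected a transition state midway along the path.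

Two conventions are needed for the walk along the path: bond orders are Wiberg bond orders in the IAO basis, and barriers are counted from the complex of the two partners; unless something else is named they are given in electronic energy, in the gas phase, at B3LYP-D3(BJ)/def2-SVP.

Where do the two hydrogens stand at the reactant end? In the calculation, at 1% of the stretch of the path in which the bonds change the electronic energy at B3LYP-D3(BJ)/def2-SVP in the gas phase is 13.5 kcal/mol above the complex of the two partners, with C4-H7 at 1.97 Å (bond order 0.03), N8-H6 at 1.74 Å (0.11), C7-H7 at 1.09 Å (0.90), O6-H6 at 0.98 Å (0.75).

How high is the top? The path's own summit shows a barrier in electronic energy above the complex of the two partners at B3LYP-D3(BJ)/def2-SVP in the gas phase that comes to 40.6 kcal/mol. On the same geometries a second level yields a barrier in electronic energy above the complex of the two partners at ωB97M-V/def2-TZVP//B3LYP-D3(BJ)/def2-SVP in the gas phase that comes to 48.8 kcal/mol. On the height, the blind forecast of 34.0 kcal/mol for the barrier in electronic energy above the complex of the two partners at B3LYP-D3(BJ)/def2-SVP in the gas phase lies 6.6 kcal/mol under the calculated value.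

Where along the stretch does that summit lie? The transition state lies at 54% of the stretch of the path in which the bonds change. The blind forecast that the transition state would be central holds: judged by how far the bond changes have come, the transition state is central.

What do the four bonds to hydrogen look like past the summit? The thing to look at is each hydrogen's distance to its old and to its new partner: at 74% of the stretch of the path in which the bonds change the electronic energy at B3LYP-D3(BJ)/def2-SVP in the gas phase is 30.7 kcal/mol above the complex of the two partners, with C4-H7 at 1.18 Å (bond order 0.69), N8-H6 at 1.02 Å (0.78), C7-H7 at 1.56 Å (0.21), O6-H6 at 1.60 Å (0.11). The forecaster's guess that the proton would lag does not hold at this point of the path: the transfer of H6 is further along than that of H7.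

Do the changes come in separate phases? As to the shape of the path, the blind forecast that the path would run in one stage holds: along the path the bonds change in one stage.

And the sequence of the two bonds to H7? C4-H7 reaches half of its change at 60% of the stretch of the path in which the bonds change, and C7-H7 reaches half of its change at 60% of that stretch. For these two bonds, the blind forecast that C4-H7 would change before C7-H7 along the path stays open: the calculation does not settle it.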